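The structure to read first is `Fc1c(F)c(F)c(/[CH:4]=[CH:2]\[O:7][CH2:1][CH:5]=[CH2:6])c(F)c1F`. A pentafluorophenyl group stands on C4, and a double bond joins C4 to C2. C2 carries O7, and across that double bond the aryl ring and O7 stand cis. O7 is bonded to the methylene carbon C1, C1 is bonded to C5, and a second double bond joins C5 to the terminal methylene C6. The allyl part, C1, C5 and C6, carries no substituent. Each of the five free positions of the aryl ring holds a fluorine. The molecule is an allyl vinyl ether, and the reaction in question is its Claisen rearrangement.

The change as drawn is `Fc1c(F)c(F)c(/[CH:4]=[CH:2]\[O:7][CH2:1][CH:5]=[CH2:6])c(F)c1F>>Fc1c(F)c(F)c([C@@H:4]([CH2:6][CH:5]=[CH2:1])[CH:2]=[O:7])c(F)c1F`. C4-C6 forms and O7-C1 breaks. C2-O7 rises to a double bond and C1-C5 rises to a double bond, while C4-C2 drops to a single bond and C5-C6 drops to a single bond. These bonds are the same on both paths, and the reacting atoms form a ring of six atoms at each transition state. The fork lies in the shape of that ring. In the boat, the six atoms lie roughly as in the boat form of cyclohexane, and in the chair roughly as in its chair form. Starting from one reactant, the boat path leads to `[CH2:1]=[CH:5][CH2:6][C@@H:4]([CH:2]=[O:7])c1c(F)c(F)c(F)c(F)c1F` and the chair path to `[CH2:1]=[CH:5][CH2:6][C@H:4]([CH:2]=[O:7])c1c(F)c(F)c(F)c(F)c1F`. These two products have the same connectivity and are mirror images, but the configuration drawn at the new stereocentre C4 is arbitrary, since the reactant is achiral and each path gives both enantiomers.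

The forecaster reasoned that the chair would be favoured, since it should keep the six atoms staggered and avoid the eclipsing and flagpole contacts of the boat. The forecaster argued that the cis aryl group on C4 would be pushed into a pseudoaxial-like position in the chair. It reasoned that the group would meet the allyl terminus there, and that the boat would allow it a freer orientation. The forecaster thought that this would erode the chair preference. The forecaster judged that the inherent preference would outweigh this effect. The forecaster expected that the chair path would have the lower barrier, and that the aryl group would narrow the gap between the two paths.

Energies enter at this point, and unless something else is named, an energy here is an electronic energy at ωB97M-V/def2-TZVP on geometries from B3LYP-D3(BJ)/def2-SVP in the gas phase and a barrier is counted from the reactant at its lowest located minimum. The blind forecast that the chair path would have the lower barrier holds: the barrier in electronic energy above the reactant at its lowest located minimum at ωB97M-V/def2-TZVP//B3LYP-D3(BJ)/def2-SVP in the gas phase on the chair path, 33.2 kcal/mol, is lower than that on the boat path, 38.3 kcal/mol. On the size of the gap, the blind forecast of 2.0 kcal/mol for the gap by which the chair path would lie below the other, both barriers taken in electronic energy above the reactant at its lowest located minimum at ωB97M-V/def2-TZVP//B3LYP-D3(BJ)/def2-SVP in the gas phase, came out 3.1 kcal/mol too small. The chair path is favoured over the boat path, of the paths computed: the barrier in electronic energy above the reactant at its lowest located minimum at ωB97M-V/def2-TZVP//B3LYP-D3(BJ)/def2-SVP in the gas phase of the chair path lies 5.1 kcal/mol below that of the boat path.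

Turning to the two products, the reaction energy in electronic energy between the reactant and the product, each at its lowest located minimum at ωB97M-V/def2-TZVP//B3LYP-D3(BJ)/def2-SVP in the gas phase on the boat path, -16.8 kcal/mol, and that on the chair path, -16.8 kcal/mol, are about the same.

The next question concerns the saddle points themselves: where do they lie on their paths, and how far have the reacting bonds come at each? By bond order is meant the Wiberg bond order in the IAO basis, by charge the IAO charge, at B3LYP-D3(BJ)/def2-SVP. The transition state is central in both paths. The two paths are about the same in the share of its change in bond order that C4-C6 has made, the charge on C4, the charge on O7, the charge on C1 and the charge on C6, all at the transition state. Attention then turns to O7-C1, the bond that breaks. The share of its change in bond order that O7-C1 has made at the boat transition state, 68%, is larger than that at the chair transition state, 62%. Within each saddle point, the forming bond and the breaking bond can also be set side by side: at the boat transition state, C4-C6 is less advanced than O7-C1, and O7-C1 is further along than C4-C6 at the chair transition state.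

One further comparison concerns the same two saddle points: the barrier in electronic energy above the reactant at its lowest located minimum at B3LYP-D3(BJ)/def2-SVP in the gas phase on the boat path, 31.1 kcal/mol, is higher than that on the chair path, 27.1 kcal/mol.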